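`CC(=O)[C:2]1=[C:1](C)[CH2:3][S@@:5](=O)[O:7][CH2:8]1>>CC(=O)[C:2]([C:1](C)=[CH2:3])=[CH2:8].O=[S:5]=[O:7]`

`COC(=O)[C:2]1=[C:1](C)[CH2:3][S@:5](=O)[O:7][CH2:8]1>>COC(=O)[C:2]([C:1](C)=[CH2:3])=[CH2:8].O=[S:5]=[O:7]`

The two reactions shown share their class: either one, taken from left to right as drawn, is a retro-hetero-Diels-Alder loss of sulfur dioxide from a sultine to a diene.

Both members start from the same kind of ring: six atoms, in the order C1, C2, C8, O7, S5, C3 and back to C1, with a double bond between C1 and C2, a methyl group on C1 and a second oxygen on S5 outside the ring. That one molecule is the whole left-hand side. The right-hand side holds two molecules: sulfur dioxide, built from S5, O7 and that outer oxygen, and an open-chain diene with the carbon backbone C3, C1, C2, C8.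

In the acetyl member and the methoxycarbonyl member alike, C3-S5 breaks and C8-O7 breaks, which opens the ring at two places. C3-C1 rises to a double bond, C2-C8 rises to a double bond, and S5-O7 rises to a double bond, while C1-C2 drops to a single bond.

The one group changed sits on C2: an acetyl group in the acetyl member, a methoxycarbonyl group in the methoxycarbonyl member. On the left-hand side C2 is a ring atom between C1 and C8. On the right-hand side the group is still on C2, now an inner diene carbon between C1 and the methylene end C8. On each side, then, the group stands directly on an atom whose bonds change, with C3, O7 and S5 further off.

The four numbers rest on the structures optimised at B3LYP-D3(BJ)/def2-SVP; reaction energies are ranked with their signs, the more negative being the lower, and not ranked at 1.0 kcal/mol or less apart; one definition serves both members: right-hand side less left-hand side, taken between the separate, relaxed molecules of the two sides; the four reaction energies are electronic energies, computed for the gas phase.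

The acetyl member has a reaction energy of 17.3 kcal/mol at B3LYP-D3(BJ)/def2-SVP, the methoxycarbonyl member one of 16.9 kcal/mol; with a difference of 0.4 kcal/mol no lower member is named.

For the reaction energy at B3LYP-D3(BJ)/def2-TZVP the calculation returns 6.2 kcal/mol for the acetyl member and 7.4 kcal/mol for the methoxycarbonyl member; the two differ by 1.2 kcal/mol, with the acetyl member the lower.

The difference, the methoxycarbonyl member's reaction energy less the acetyl member's, is what a formal exchange would cost or give: the methoxycarbonyl member's reaction forwards together with the acetyl member's backwards.

From B3LYP-D3(BJ)/def2-SVP to B3LYP-D3(BJ)/def2-TZVP, -11.1 kcal/mol is the shift of the acetyl member's reaction energy and -9.5 kcal/mol that of the methoxycarbonyl member's; with its sign, the difference is -0.4 kcal/mol before and +1.2 kcal/mol after the change, 1.6 kcal/mol apart.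

In this class, where 306 pairs of 266 reactions are counted, the median sizes are 10.7 kcal/mol for the shift of a reaction energy and 0.3 kcal/mol for the change of a difference; in eight pairs out of ten the change stays at 0.9 kcal/mol or less; of 159 pairs with a lower member at B3LYP-D3(BJ)/def2-SVP, that member is still the lower at B3LYP-D3(BJ)/def2-TZVP in 130, the other one in none, and the call is too close in 29; this pair was itself counted for the class.

For a pair of the class that was not counted, the difference at B3LYP-D3(BJ)/def2-TZVP can be put equal to the one at B3LYP-D3(BJ)/def2-SVP, a rule that is off by 0.9 kcal/mol or less eight times out of ten; the ranking is kept in 130 of 159 ranked pairs; single reaction energies are shifted at least twice as much, 10.7 kcal/mol against 0.3 kcal/mol in the median; whether either level is right in itself, these counts do not say.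

In this pair the difference changes by 1.6 kcal/mol, outside the rule's 0.9 kcal/mol; and a ranking is possible at B3LYP-D3(BJ)/def2-TZVP (the acetyl member lower) but not at B3LYP-D3(BJ)/def2-SVP.

How often such an estimate holds was counted on some computed cases of the class; for further cases it may hold less often.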